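`c1ccc([N+:3](=[CH2:4])[O-:1])cc1.C1C[CH:6]=[CH:2]1>>c1ccc([N:3]2[CH2:4][C@H:2]3CC[C@H:6]3[O:1]2)cc1`

`COC(=O)C[N+:3](=[CH2:4])[O-:1].C1C[CH:6]=[CH:2]1>>COC(=O)C[N:3]1[CH2:4][C@@H:2]2CC[C@@H:6]2[O:1]1`

One class holds both reactions shown: taken from left to right as drawn, either one is a 1,3-dipolar cycloaddition of a nitrone to an alkene.

Same core in both reactions. On the left-hand side there is a nitrone unit: C4, a methylene end, is double-bonded to N3, and N3 is bonded to O1, with a formal plus on N3 and a formal minus on O1. Beside it sits the same alkene partner, a four-membered carbon ring with a double bond between C2 and C6. The right-hand side of each reaction is one bicyclic product: a five-membered ring running N3, C4, C2, C6, O1, fused along C2-C6 to the four-membered ring. The formal charges are gone there.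

New on the right-hand side: C4-C2 and O1-C6, the two bonds that form. Gone from the left-hand side: both double bonds. C4-N3 drops to a single bond, and C2-C6 drops to a single bond.

Now the one change of group. In the phenyl member, N3 carries a phenyl ring, attached through a ring carbon. In the (methoxycarbonyl)methyl member, N3 carries a methylene bearing the methyl ester, with the ester group one atom removed from N3. On both sides the varied group stands directly on N3, itself an atom whose bond changes, and next to C4 and O1.

Gas phase and electronic energy are common to the four reaction energies; which member has the lower, that is the more negative, reaction energy is said only for differences above 1.0 kcal/mol; the four numbers rest on the structures optimised at B3LYP-D3(BJ)/def2-SVP; a reaction energy is, for both members, the difference between the separate, relaxed molecules of the two sides, left-hand side subtracted from right-hand side.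

The phenyl member's reaction energy at B3LYP-D3(BJ)/def2-SVP amounts to -45.5 kcal/mol, the (methoxycarbonyl)methyl member's to -43.8 kcal/mol: a difference of 1.7 kcal/mol, and the phenyl member lies lower.

For the reaction energy at ωB97M-V/def2-TZVP the calculation returns -47.0 kcal/mol for the phenyl member and -46.4 kcal/mol for the (methoxycarbonyl)methyl member: too close to call, the difference being 0.6 kcal/mol.

On paper, the (methoxycarbonyl)methyl member's reaction forwards and the phenyl member's backwards add up to an exchange, whose energy is the (methoxycarbonyl)methyl member's reaction energy less the phenyl member's.

Putting ωB97M-V/def2-TZVP in place of B3LYP-D3(BJ)/def2-SVP shifts the phenyl member's reaction energy by -1.5 kcal/mol and the (methoxycarbonyl)methyl member's by -2.6 kcal/mol; the difference reads +1.7 kcal/mol at B3LYP-D3(BJ)/def2-SVP and +0.6 kcal/mol at ωB97M-V/def2-TZVP and so changes by 1.1 kcal/mol.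

For 534 counted pairs from 643 reactions of the class, one reaction energy shifts by 3.7 kcal/mol and a pair's difference by 0.8 kcal/mol (median sizes); in eight pairs out of ten the difference changes by 1.6 kcal/mol at most; ranking is possible at B3LYP-D3(BJ)/def2-SVP for 385 pairs: at ωB97M-V/def2-TZVP the ranking comes out the same in 341, opposite in 1, too close to call in 43; this pair was itself counted for the class.

Looking ahead to the next pair of this class, take the difference at ωB97M-V/def2-TZVP to be its value at B3LYP-D3(BJ)/def2-SVP: within 1.6 kcal/mol of that value eight times out of ten; of the 385 ranked pairs the ranking survives in 341; one reaction energy alone shifts by 3.7 kcal/mol in the median, at least double the 0.8 kcal/mol of a difference; the 1.6 kcal/mol reflects how the differences scatter, not how accurate either level is.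

The rule, applied to this pair, misses by 1.1 kcal/mol, within the 1.6 kcal/mol allowed; at B3LYP-D3(BJ)/def2-SVP the lower reaction energy belongs to the phenyl member; at ωB97M-V/def2-TZVP the call is too close.

How often such an estimate holds was counted on some computed cases of the class; for further cases it may hold less often.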